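The question is which bonds are new and which are gone on passing from one side to the other of `COc1ccc([N+:5]([CH-:6][C:1](C)=[CH2:2])=[CH2:7])cc1>>COc1ccc([N:5]2[CH:6]=[C:1](C)[CH2:2][CH2:7]2)cc1`. On the reactant side, `[CH2:2]=[C:1](C)[CH-:6][N+:5](=[CH2:7])c1ccc(OC)cc1`, a para-methoxyphenyl group sits on N5, which carries a formal positive charge. C6, the carbon next to N5, carries one hydrogen and a formal negative charge. A methyl group sits on C1. C2 and C7 are the two methylene ends of the molecule: C2 is joined to C1 by a double bond, and C7 is joined to N5 by a double bond. The step drawn here, read from left to right, is a 1,5-electrocyclisation of a C-vinyl azomethine ylide. The new bond on the product side is C7-C2, between those two methylene ends, and it closes the five-membered ring of `COc1ccc([N:5]2[CH:6]=[C:1](C)[CH2:2][CH2:7]2)cc1`, a dihydropyrrole made up of N5, C6, C1, C2 and C7. No pair of atoms bonded on the reactant side comes apart. What is gone is the double bond in two places: N5-C7 drops to a single bond, and C1-C2 drops to a single bond. C6-C1, drawn single in the reactant, rises to a double bond, which makes C1, with its methyl group, an alkene carbon of the ring. The formal charges on N5 and C6 are gone as well, and the product is drawn as a neutral molecule. A reaction energy here is the product side's energy less the reactant side's, taken between the reactant and the product, each at its lowest located minimum; throughout this class one molecule becomes another; the level is B3LYP-D3(BJ)/def2-SVP in the gas phase, for geometries and harmonic frequencies too; each species counts as an ideal gas at 1 atm, 298.15 K. A correction of +2.0 kcal/mol leads from this step's reaction energy of -43.1 kcal/mol in electronic energy to -41.1 kcal/mol in free energy. The number of molecules stays the same, so translation and nearly all rotation carry over: the entropy term alone comes to +0.5 kcal/mol; the remaining +1.5 kcal/mol of the correction comes from zero-point energy and thermal enthalpy. Over all 14,077 computed steps in which one molecule becomes another, whatever their class, none larger than 26 non-hydrogen atoms, the correction has a median of 0.0 kcal/mol, and four in five lie between -1.7 kcal/mol and +2.8 kcal/mol; so a step of no known class is estimated by its electronic reaction energy unchanged, with 2.8 kcal/mol as the margin. Set apart as this class, 124 counted steps show a median correction of +2.7 kcal/mol, with +2.1 kcal/mol to +3.2 kcal/mol for four in five; the step told here stands under that range. The finer rule puts the reaction energy in free energy of a further step of the class at its electronic reaction energy plus 2.7 kcal/mol, margin 0.6 kcal/mol, as far as that range reaches from the median; what the margin covers is the correction's spread, not the error of a reaction energy. Here the rule by the count of molecules leaves -43.1 kcal/mol as it stands, and the calculation gives -41.1 kcal/mol: a gap of 2.0 kcal/mol, inside that rule's margin of 2.8 kcal/mol. The class's rule yields -43.1 kcal/mol plus 2.7 kcal/mol, that is -40.4 kcal/mol, and leaves 0.7 kcal/mol to the computed -41.1 kcal/mol: outside the class's margin of 0.6 kcal/mol; here the class's rule comes nearer.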